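Exam question: which bonds change in the step `FC(F)C[C@:4]1([Cl:8])[N:5]=[N:1]1>>FC(F)C[C:4][Cl:8].[N:5]#[N:1]`, and how is its reaction energy to be read? The bonds to be broken are C4-N5 and C4-N1, and no bond between new partners has to be made. The step drawn here, read from left to right, is a loss of dinitrogen from a diazirine to a carbene. The reactant, `FC(F)C[C:4]1([Cl:8])[N:5]=[N:1]1`, is one molecule with a three-membered ring of one carbon and two nitrogens, and the two nitrogens of the ring share a double bond. C4 is the ring carbon; beyond its bonds to N5 and N1 it bears the chlorine Cl8 and a two-carbon chain with two fluorines at its outer end. The product side holds two molecules. The first is `FC(F)C[C:4][Cl:8]`, the carbene, in which C4 has no bond to N5 or N1 and two bonds in all. The second is `[N:5]#[N:1]`, dinitrogen, made of N5 and N1 alone. Between these two atoms the double bond of the ring rises to a triple bond. For both reaction energies the reactant side's energy is taken off the product side's: a difference between the separate, relaxed molecules of the two sides; in this class one molecule becomes two; everything here is at B3LYP-D3(BJ)/def2-SVP in the gas phase, the geometries and harmonic frequencies too; 298.15 K, every species an ideal gas at 1 atm. This step's reaction energy is 16.0 kcal/mol in electronic energy and 1.5 kcal/mol in free energy: a correction of -14.5 kcal/mol. By itself the entropy term is -11.6 kcal/mol: each of the two products has translation and rotation of its own, where the one reactant had a single share; the remaining -2.9 kcal/mol of the correction comes from zero-point energy and thermal enthalpy. Across all classes, over 8,144 computed steps in which one molecule becomes two (none larger than 24 non-hydrogen atoms), the corrections have their median at -15.1 kcal/mol; -17.1 kcal/mol to -13.3 kcal/mol holds four in five; for a similar step of a class not counted here: take 15.1 kcal/mol off its electronic reaction energy; margin 2.0 kcal/mol. The margin is too narrow for some kinds of splitting, though, which take off about 18 kcal/mol. In this class by itself 107 steps are counted: a median correction of -14.3 kcal/mol, with four in five from -14.8 kcal/mol to -12.9 kcal/mol; this step lies inside that range. The finer rule puts the reaction energy in free energy of a further step of the class at its electronic reaction energy less 14.3 kcal/mol, margin 1.4 kcal/mol, as far as that range reaches from the median; neither margin says how accurate a reaction energy is at this level: each measures the spread of the correction. On this step the coarser rule gives 0.9 kcal/mol against 1.5 kcal/mol computed: 0.6 kcal/mol apart, inside the coarser rule's margin of 2.0 kcal/mol. The class's rule on this step: 16.0 kcal/mol less 14.3 kcal/mol gives 1.7 kcal/mol, 0.2 kcal/mol from the computed 1.5 kcal/mol, inside the class's margin of 1.4 kcal/mol; here the class's rule comes nearer. With the geometries unchanged, a better level, ωB97M-V/def2-TZVP, gives this step an electronic reaction energy of +9.5 kcal/mol. In free energy that makes -5.0 kcal/mol, which is downhill, not uphill.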